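Both reactions use the same partner, ethanol `C[CH2:1][OH:8]`, which gives up two hydrogens to a carbonyl group. H1 leaves C1 and H8 leaves O8, and the reacting atoms form a ring of six atoms at the transition state. In the hydroxy member the carbonyl partner is `O[CH:9]=[O:6]`, in the isopropyl member `CC(C)[CH:9]=[O:6]`. The group that is changed sits directly on C9, the carbon atom that takes up H1, and next to O6, which takes up H8.

The forecaster reasoned that a hydroxy group on C9 feeds lone-pair density into the carbonyl group and that C9 would then accept a hydride less willingly. It reasoned further that a carbon bearing two oxygens would be a poor product, so that the step should end well above its start. The acidic hydroxy group was also expected to bind the alcohol oxygen tightly in the starting complex. An isopropyl group, in the forecaster's view, would deactivate the carbonyl carbon to no like degree, and the isopropyl member was expected to have the lower barrier.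

For the energies, what follows is electronic energy at ωB97M-V/def2-TZVP on geometries from B3LYP-D3(BJ)/def2-SVP in the gas phase wherever nothing else is named, with each barrier counted from the complex of the two partners. On the order of the two members: the blind forecast that the isopropyl member would have the lower barrier holds: the barrier in electronic energy above the complex of the two partners at ωB97M-V/def2-TZVP//B3LYP-D3(BJ)/def2-SVP in the gas phase for the hydroxy member, 50.8 kcal/mol, is higher than that for the isopropyl member, 34.3 kcal/mol. The barrier in electronic energy above the complex of the two partners at ωB97M-V/def2-TZVP//B3LYP-D3(BJ)/def2-SVP in the gas phase of the isopropyl member lies 16.5 kcal/mol below that of the hydroxy member. As to the size of that difference, the blind forecast of 8.0 kcal/mol for the gap by which the isopropyl member would lie below the other, both barriers taken in electronic energy above the complex of the two partners at ωB97M-V/def2-TZVP//B3LYP-D3(BJ)/def2-SVP in the gas phase, came out 8.5 kcal/mol too small.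

The two ends of the path come next: the reaction energy in electronic energy between the minima at the two ends of the path at ωB97M-V/def2-TZVP//B3LYP-D3(BJ)/def2-SVP in the gas phase for the hydroxy member, 19.5 kcal/mol, is higher than that for the isopropyl member, -0.8 kcal/mol. For the transition states themselves, the charges are IAO charges and the bond orders are of Wiberg's kind, in the IAO basis, at B3LYP-D3(BJ)/def2-SVP. The changed group stands on C9, and the calculation finds that the charge on C9 at the transition state of the hydroxy member, 0.30 e, is more positive than that at the transition state of the isopropyl member, 0.15 e. For the hydrogen that arrives there, the charge on H1 at the transition state of the hydroxy member, 0.08 e, and that at the transition state of the isopropyl member, 0.09 e, are about the same, and for the bond it makes, H1-C9 at the transition state of the hydroxy member, 1.32 Å, and C9-H1 at the transition state of the isopropyl member, 1.34 Å, are about the same. At the bond it leaves, C1-H1 at the transition state of the hydroxy member, 1.38 Å, is longer than that bond at the transition state of the isopropyl member, 1.34 Å. On the oxygen side of the ring, O6-H8 at the transition state of the isopropyl member, 1.20 Å, is longer than H8-O6 at the transition state of the hydroxy member, 1.15 Å, and O8-H8 at the transition state of the hydroxy member, 1.24 Å, is longer than that bond at the transition state of the isopropyl member, 1.19 Å. Within the isopropyl member, C9-H1, O6-H8, C1-H1 and O8-H8 are about equally far along at the transition state of the isopropyl member. In the hydroxy member, at the transition state of the hydroxy member, C1-H1 and H1-C9 are about equally far along, and H8-O6 and O8-H8 are about equally far along at the transition state of the hydroxy member. On the position along the path, the transition state is central in both members.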